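Look first at what is drawn. The hydrogen member is `C/C=[C:3](C)\[N:2]=[C:4](\C)[NH2:7]`, and the hydroxy member is `C/C=[C:3](C)\[N:2]=[C:4](\C)[NH:7]O`. In both, N2 is bonded to C3 and to C4, and C4 also bears a methyl group and N7. C3 is one end of a carbon-carbon double bond and bears a methyl group as well. Where does the one change sit? On N7: one of its hydrogen atoms is replaced by a hydroxy group. N7 is itself a reacting atom, and you can see what happens to it by setting the reactant beside the products `C[C:4]#[N:2]` and `C/C=[C:3](/C)[NH2:7]`. C3-N7 forms, C3-N2 breaks and C4-N7 breaks. The reacting atoms C3, N2, C4 and N7 form a ring of four atoms at the transition state.

What would you say from the structures alone? The forecaster reasoned that the oxygen lone pairs next to N7 would make the nitrogen lone pair a more willing donor toward C3. It also thought that the oxygen would reduce the donation of N7 into the amidine unit, so that the bond from C4 to N7 should stretch more easily. The forecaster expected the hydroxy member to have the lower barrier, and it expected the gap to be moderate.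

Before any energy, a word on conventions: unless something else is named, an energy here is an electronic energy at B3LYP-D3/TZVP in the gas phase, and a barrier is counted from the reactant as the data set optimised it on its own. The energies are the RGD1 data set's own, at B3LYP-D3/TZVP; the set assigned each saddle point to its reaction with a trained classifier and reports no path followed from any of them at a DFT level; bond orders and charges are ours, at B3LYP-D3(BJ)/def2-SVP on the data set's geometries. On which member it is, the blind forecast that the hydroxy member would have the lower barrier holds: the barrier in electronic energy at B3LYP-D3/TZVP in the gas phase (above the reactant as the data set optimised it on its own) for the hydroxy member, 76.2 kcal/mol, is lower than that for the hydrogen member, 84.8 kcal/mol. As to the size of the gap, the blind forecast of 3.0 kcal/mol for the gap by which the hydroxy member would lie below the other, both barriers taken in electronic energy at B3LYP-D3/TZVP in the gas phase (above the reactant as the data set optimised it on its own), came out 5.6 kcal/mol too small. Said once more from one member to the other, the barrier in electronic energy at B3LYP-D3/TZVP in the gas phase (above the reactant as the data set optimised it on its own) of the hydroxy member lies 8.6 kcal/mol below that of the hydrogen member.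

Now set the two saddle points side by side. To speak of how far a bond has changed you need a definition: bond orders are Wiberg bond orders in the IAO basis, at B3LYP-D3(BJ)/def2-SVP on the data set's geometries. The group stands on N7. The new bond to that atom is the one to ask about: the share of its change in bond order that C3-N7 has made at the transition state of the hydrogen member, 56%, and the share of its change in bond order that N7-C3 has made at the transition state of the hydroxy member, 56%, are about the same, and in length C3-N7 at the transition state of the hydrogen member, 1.73 Å, and N7-C3 at the transition state of the hydroxy member, 1.76 Å, are about the same. What of the other bond that N7 has, the one to C4? Here the share of its change in bond order that C4-N7 has made at the transition state of the hydrogen member, 28%, and the share of its change in bond order that N7-C4 has made at the transition state of the hydroxy member, 25%, are about the same, and C4-N7 at the transition state of the hydrogen member, 1.51 Å, and N7-C4 at the transition state of the hydroxy member, 1.52 Å, are about the same. Within each member you find that at the transition state of the hydrogen member, C3-N7 is further along than C4-N7, and at the transition state of the hydroxy member, N7-C4 is less advanced than N7-C3. There remains C3-N2, which does not touch N7 at all. In bond order, the share of its change in bond order that C3-N2 has made at the transition state of the hydrogen member, 56%, and that at the transition state of the hydroxy member, 60%, are about the same. In length, C3-N2 at the transition state of the hydroxy member, 2.00 Å, is longer than that bond at the transition state of the hydrogen member, 1.93 Å. On the position of the saddle point, the transition state is central in both members. Where does the step come out in energy? The calculation finds that the reaction energy in electronic energy at B3LYP-D3/TZVP in the gas phase (between the molecules of the two sides, each as the data set optimised it on its own) for the hydroxy member, 8.1 kcal/mol, is lower than that for the hydrogen member, 11.1 kcal/mol.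

Which distance at the transition state goes with the barrier in this pair?

In this pair the lower barrier in electronic energy at B3LYP-D3/TZVP in the gas phase goes with the longer C3-N2 distance at the transition state.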